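Bonds to make and break in `CC[C:8](=[O:6])/[C:1](C=O)=[C:5](/C)[O:7][SiH:2](C)C>>CC/[C:8]([O:6][SiH:2](C)C)=[C:1](\C=O)[C:5](C)=[O:7]`: O6-Si2 has to form and O7-Si2 has to break. As drawn, from left to right, this step is a 1,5-shift of a silyl group between the two oxygens of a silyl enol ether of a 1,3-dicarbonyl compound.

Notes for later, reactant side. Si2 carries one hydrogen and two methyl groups, and its fourth bond goes to O7. O7 is bonded to C5, which also bears a methyl group and has a double bond to C1. C1 sits between C5 and C8, and its third substituent is a formyl group. C8 is a ketone carbon, with a double bond to O6 and an ethyl group as its other substituent. So the reactant is one open-chain molecule with a silyl enol ether at C5, a ketone at C8 and an aldehyde on C1. Both structures are neutral, with no formal charges drawn, and neither has a ring. No second molecule takes part.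

The atoms O6, C8, C1, C5 and O7 make up an open chain, with Si2 bonded at the O7 end in the reactant. Beyond the two bonds to silicon, four bonds along this chain change. C8-C1 rises to a double bond and C1-C5 drops to a single bond. C5-O7 rises to a double bond and O6-C8 drops to a single bond. The ethyl group stays on C8, the methyl group stays on C5 and the formyl group stays on C1, with its own carbon-oxygen double bond drawn unchanged. Si2 keeps its hydrogen and both methyl groups.

What is new in the product: Si2 on O6, a silyl enol ether with its double bond at C8-C1, and a methyl ketone at C5 with O7 as its carbonyl oxygen.

Geometries from B3LYP-D3(BJ)/def2-SVP; on them electronic energies in the gas phase, barriers from the reactant at its lowest located minimum. The barrier of this step: 5.3 kcal/mol at B3LYP-D3(BJ)/def2-SVP; 4.9 kcal/mol at ωB97M-V/def2-TZVP; the move, -0.4 kcal/mol. The 96 steps of its class computed alike show +0.1 kcal/mol in the median for that change, eight of ten between -0.4 kcal/mol and +0.6 kcal/mol: this step lies at the lower edge of that span. A small median move, +0.1 kcal/mol: what counts on a next step of this class computed alike is the allowance, 0.5 kcal/mol around the barrier at B3LYP-D3(BJ)/def2-SVP with the median added: it held in eight of ten or more of these steps. On this step itself 5.3 kcal/mol with the median added gives 5.4 kcal/mol, 0.5 kcal/mol from the 4.9 kcal/mol at ωB97M-V/def2-TZVP: within that allowance; taken as it is, the barrier at B3LYP-D3(BJ)/def2-SVP misses that at ωB97M-V/def2-TZVP by 0.4 kcal/mol; this step is one of the 96 steps counted.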